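When `COC(=O)[C:8](C)=[N+:7]=[N-:9]` meets `[CH:4]#[C:5]Br`, which alkyne carbon bonds to the diazo carbon, and how high is the barrier each way?

That is a good question, and we can begin with nothing but the drawings. In the diazo molecule, C8 carries a methyl group and the ester group. It is also bonded to N7, and N7 is bonded in turn to the terminal nitrogen N9. In the alkyne, C5 carries the bromine and C4 carries a hydrogen. Keep those atoms in view as you read the labelled partners, `COC(=O)[C:8](C)=[N+:7]=[N-:9]` and `Br[C:5]#[CH:4]`.

The diazo molecule joins the triple bond through its two ends, C8 and N9. Either product holds a ring of five atoms. The alkyne has two different ends, and that gives us a fork. On the substituted carbon at carbon path, C8-C5 forms and N9-C4 forms. The product of that path is `COC(=O)[C@:8]1(C)[N:7]=[N:9][CH:4]=[C:5]1Br`, with the bromine-bearing carbon bonded to C8. On the substituted carbon at nitrogen path, C8-C4 forms and N9-C5 forms. The product of that path is `COC(=O)[C@@:8]1(C)[CH:4]=[C:5](Br)[N:9]=[N:7]1`, with the bromine-bearing carbon bonded to N9. Written out with labels, the two paths are `COC(=O)[C:8](C)=[N+:7]=[N-:9].Br[C:5]#[CH:4]>>COC(=O)[C@:8]1(C)[N:7]=[N:9][CH:4]=[C:5]1Br` and `COC(=O)[C:8](C)=[N+:7]=[N-:9].Br[C:5]#[CH:4]>>COC(=O)[C@:8]1(C)[N:7]=[N:9][C:5](Br)=[CH:4]1`. In both products C8-N7 drops to a single bond and C4-C5 drops to a double bond.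

What would one expect from the structures alone? The forecaster reasoned that the diazo carbon would be the nucleophilic end of the dipole and that the terminal nitrogen would be the electrophilic end. It thought that the reaction would be controlled chiefly by donation from the dipole into the alkyne. The forecaster argued that the lone pairs of bromine would push the accepting orbital of the alkyne toward the unsubstituted C4, which is probably mistaken, since lone-pair donation tends to push that orbital toward the bromine-bearing C5. On the forecaster's premise, C8 should then bond to C4, and N9 should take C5. The forecaster reasoned that bromine beside the small terminal nitrogen should meet less repulsion than bromine beside C8 with its methyl and ester groups. The forecaster expected that the substituted carbon at nitrogen path would have the lower barrier.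

Unless something else is named, an energy here is an electronic energy at ωB97M-V/def2-TZVP on geometries from B3LYP-D3(BJ)/def2-SVP in the gas phase, and a barrier is counted from the separated molecules. On the two barriers, the blind forecast that the substituted carbon at nitrogen path would have the lower barrier does not hold: the barrier in electronic energy above the separated molecules at ωB97M-V/def2-TZVP//B3LYP-D3(BJ)/def2-SVP in the gas phase on the substituted carbon at nitrogen path, 16.5 kcal/mol, and that on the substituted carbon at carbon path, 16.6 kcal/mol, are about the same. For the gap itself, the barrier in electronic energy above the separated molecules at ωB97M-V/def2-TZVP//B3LYP-D3(BJ)/def2-SVP in the gas phase of the substituted carbon at carbon path and that of the substituted carbon at nitrogen path lie 0.1 kcal/mol apart, which counts as about the same. On the question you asked, the substituted carbon at nitrogen path and the substituted carbon at carbon path lie too close to name a winner.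

Now let us walk up to the two saddle points. In each transition state the reacting atoms form a ring of five atoms, and the ester carbonyl group is s-trans to the reacting C8-N7 double bond. We need one convention before we read any bond or atom: bond orders are Wiberg bond orders in the IAO basis and charges are IAO charges, at B3LYP-D3(BJ)/def2-SVP. As for where on the path these structures stand, the transition state is early in both paths. Compare the two structures next: the two paths are about the same in the mean share of their change in bond order that the two forming bonds have made, the charge on C8 and the charge on N9, all at the transition state.

Two further readings carry a value for each path, and they are worth setting side by side. For how evenly the two new bonds form, the calculation has a synchronicity of 0.94 at the transition state of the substituted carbon at carbon path and a synchronicity of 0.89 at the transition state of the substituted carbon at nitrogen path. The alkyne carbons carry charge as well, with -0.24 e on C4 at the transition state of the substituted carbon at nitrogen path and -0.20 e on C5. Turning to the other path, the two atoms show -0.24 e on C4 at the transition state of the substituted carbon at carbon path and -0.20 e on C5.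

Beyond the saddle points lie the two products, and the reaction energy in electronic energy between the separate, relaxed molecules of the two sides at ωB97M-V/def2-TZVP//B3LYP-D3(BJ)/def2-SVP in the gas phase on the substituted carbon at nitrogen path, -53.2 kcal/mol, and that on the substituted carbon at carbon path, -54.0 kcal/mol, are about the same. One more view of the barriers comes from the calculations that supplied the geometries: the barrier in electronic energy above the separated molecules at B3LYP-D3(BJ)/def2-SVP in the gas phase on the substituted carbon at nitrogen path, 13.2 kcal/mol, and that on the substituted carbon at carbon path, 12.6 kcal/mol, are about the same.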